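Start with the reaction as drawn: `Clc1ccccc1[N:4]=[N+:2]=[N-:1].FC(F)(F)OC[C:3]#[CH:9]>>FC(F)(F)OC[c:3]1[n:4](-c2ccccc2Cl)[n:2][n:1][cH:9]1`. That is the 2-chlorophenyl member, where the azide `[N-:1]=[N+:2]=[N:4]c1ccccc1Cl` meets `[CH:9]#[C:3]COC(F)(F)F`. In the methoxymethyl member the azide is `COC[N:4]=[N+:2]=[N-:1]` and the partner stays the same. The swap sits directly on N4, an atom that gains a bond. The 2-chlorophenyl group puts a ring carbon on N4, with chlorine on the neighbouring ring carbon. The methoxymethyl group puts a methylene on N4, with an oxygen on that methylene. On the other partner, C3 carries the chain that ends in the trifluoromethyl group, and C9 carries hydrogen. Two bonds form, N4-C3 and N1-C9, and they close a five-membered ring.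

A chemist looking at this pair has a few plain questions. What does the swap do to the barrier? Does the bond at N4 respond, the bond at the far end of the azide, or both? Does the charge on N4 change? Where does each reaction end up?

Energies come next, and the level is ωB97M-V/def2-TZVP//B3LYP-D3(BJ)/def2-SVP in the gas phase, the energies are given in electronic energy and a barrier is counted from the separated molecules, unless something else is named. On the swap itself, from the methoxymethyl member to the 2-chlorophenyl member the barrier in electronic energy above the separated molecules at ωB97M-V/def2-TZVP//B3LYP-D3(BJ)/def2-SVP in the gas phase goes down by 1.5 kcal/mol, from 16.7 kcal/mol to 15.2 kcal/mol.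

Now for the transition states, where the charges are IAO charges and the bond orders are of Wiberg's kind, in the IAO basis, at B3LYP-D3(BJ)/def2-SVP. Start with the atom holding the changed group. Its new bond is N4-C3, and N4-C3 at the transition state of the 2-chlorophenyl member, 2.25 Å, is longer than that bond at the transition state of the methoxymethyl member, 2.20 Å. Then comes the far end of the azide, where N1-C9 forms: N1-C9 at the transition state of the 2-chlorophenyl member, 2.07 Å, is shorter than that bond at the transition state of the methoxymethyl member, 2.13 Å.

Next, set the two new bonds of each member beside each other. N4-C3 at the transition state of the 2-chlorophenyl member, 2.25 Å, is longer than N1-C9, 2.07 Å. N4-C3 at the transition state of the methoxymethyl member, 2.20 Å, is longer than N1-C9, 2.13 Å. How far has each bond come in that methoxymethyl structure? The calculation says that N1-C9 and N4-C3 are about equally far along at the transition state of the methoxymethyl member. As for where the saddle point sits on the path, the transition state is early in both members.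

Back to N4 for the charge: the charge on N4 at the transition state of the methoxymethyl member, -0.23 e, is more negative than that at the transition state of the 2-chlorophenyl member, -0.19 e. At the other reacting atoms, the two members are about the same in the charge on N1, the charge on C3 and the charge on C9, all at the transition state.

Where does each reaction finish? For the closed rings, the reaction energy in electronic energy between the separate, relaxed molecules of the two sides at ωB97M-V/def2-TZVP//B3LYP-D3(BJ)/def2-SVP in the gas phase for the methoxymethyl member, -77.4 kcal/mol, and that for the 2-chlorophenyl member, -76.6 kcal/mol, are about the same.

One last check uses the method behind the geometries: the barrier in electronic energy above the separated molecules at B3LYP-D3(BJ)/def2-SVP in the gas phase for the methoxymethyl member, 9.5 kcal/mol, and that for the 2-chlorophenyl member, 9.8 kcal/mol, are about the same.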